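Student: When `C[CH:3]=[N+:5]=[N-:4]` adds to `COC(=O)C1=CC(=O)[CH:2]=[CH:9]C1=O`, what does "the barrier" actually mean?

Tutor: Start with the drawing. In the first molecule C3 carries a methyl group and is bonded to N5, which is bonded to the terminal N4. In the second, C2 and C9 share a double bond in a six-membered ring, and each of them sits next to a ketone carbonyl. The ring's other double bond carries the ester group. Two bonds must form, C3-C9 and N4-C2, and they close a ring of five atoms. C3-N5 drops to a single bond, and so does C9-C2.

The forecaster reasoned that C3 would attack as a nucleophile, helped by its methyl group. It expected the flanking carbonyls to make C9-C2 a strongly electron-poor acceptor, with a small orbital gap and a barrier below that of a cycloaddition onto a plain alkene. For the overall energy, the forecaster argued that the high-energy diazo group should make this one of the most exothermic dipolar cycloadditions. It expected lost conjugation in the dione to trim that gain.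

Now to the numbers. What follows is electronic energy at ωB97M-V/def2-TZVP on geometries from B3LYP-D3(BJ)/def2-SVP in the gas phase wherever nothing else is named, with each barrier counted from the separated molecules. For the climb from the two molecules to the saddle point, the calculation gives a barrier in electronic energy above the separated molecules at ωB97M-V/def2-TZVP//B3LYP-D3(BJ)/def2-SVP in the gas phase that comes to 3.2 kcal/mol. The blind forecast of 8.0 kcal/mol for the barrier in electronic energy above the separated molecules at ωB97M-V/def2-TZVP//B3LYP-D3(BJ)/def2-SVP in the gas phase lies 4.8 kcal/mol over the calculated value. For the whole conversion into the fused product, the computed result is a reaction energy in electronic energy between the separate, relaxed molecules of the two sides at ωB97M-V/def2-TZVP//B3LYP-D3(BJ)/def2-SVP in the gas phase that comes to -36.2 kcal/mol. The blind forecast of -38.0 kcal/mol for the reaction energy in electronic energy between the separate, relaxed molecules of the two sides at ωB97M-V/def2-TZVP//B3LYP-D3(BJ)/def2-SVP in the gas phase lies 1.8 kcal/mol under the calculated value and counts as a hit.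

The same saddle point can also be counted from the complex that the two partners form, and that zero gives a barrier in electronic energy above the complex of the two partners at ωB97M-V/def2-TZVP//B3LYP-D3(BJ)/def2-SVP in the gas phase that comes to 11.6 kcal/mol. The distance between the two zeros can be stated at the level of the geometries: counted from the complex of the two partners the barrier in electronic energy at B3LYP-D3(BJ)/def2-SVP in the gas phase is 12.8 kcal/mol higher than counted from the separated molecules. One caution: in a basis of this size each partner borrows the other's basis functions once the two are close, which lowers the complex and the transition state by a few kcal/mol against the separated molecules (basis-set superposition).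

Next, keep the structures fixed and change only the method. With the saddle point and the minima on both sides kept as optimised at B3LYP-D3(BJ)/def2-SVP, the barrier in electronic energy above the separated molecules in the gas phase comes to -0.1 kcal/mol at B3LYP-D3(BJ)/def2-SVP, 1.9 kcal/mol at M06-2X/6-311+G(d,p), 1.8 kcal/mol at M06-2X/6-31G(d) and 3.2 kcal/mol at ωB97M-V/def2-TZVP. Now take the shifts one at a time. Going from B3LYP-D3(BJ)/def2-SVP to M06-2X/6-311+G(d,p)//B3LYP-D3(BJ)/def2-SVP, in electronic energy in the gas phase, raises the barrier, counted from the separated molecules, by 2.0 kcal/mol. Then, going from B3LYP-D3(BJ)/def2-SVP to M06-2X/6-31G(d)//B3LYP-D3(BJ)/def2-SVP, in electronic energy in the gas phase, raises the barrier, counted from the separated molecules, by 1.9 kcal/mol.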